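What happens to a cycloaddition when the group swapped out sits on an atom that is itself gaining a bond?

Take the case. The diene `F[C:8]([CH:5]=[CH2:4])=[CH2:2]` meets `CC/[CH:9]=[CH:6]/C=O` in the ethyl member and `O=C/[CH:6]=[CH:9]/Cl` in the chloro member. The two partners differ in the group on C9 and in nothing else, and the aldehyde group stands on C6 in both. Reading the structures, C4-C9 forms and C2-C6 forms, C5-C8 rises to a double bond, and C4-C5, C2-C8 and C9-C6 drop to single bonds, and the product carries a six-membered ring. The group that varies therefore stands directly on an atom that gains a bond, and C6 is its neighbour.

That leaves three things open. Does the swap change the barrier at all, and in which direction? Does it touch only the bond at C9, or also the bond at C6? And where does each reaction end?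

The barrier has to be known before anything else. Barriers are counted from the separated molecules; unless something else is named they are given in electronic energy, in the gas phase, at ωB97M-V/def2-TZVP//B3LYP-D3(BJ)/def2-SVP. Going from the ethyl member to the chloro member lowers the barrier in electronic energy above the separated molecules at ωB97M-V/def2-TZVP//B3LYP-D3(BJ)/def2-SVP in the gas phase by 1.4 kcal/mol, from 20.4 kcal/mol to 19.0 kcal/mol.

One barrier per member says nothing yet about where in the structure the swap acts. For that, the transition states have to be taken apart, one bond at a time. The bond to ask about is the one that touches the changed atom. How long is C4-C9 at each saddle point? The ethyl member shows C4-C9 measuring 2.05 Å at the transition state of the ethyl member, and the chloro member shows C4-C9 measuring 2.08 Å at the transition state of the chloro member.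

Next comes C2-C6, which closes at C6, the neighbour of C9. Does the swap reach across to it? C2-C6 at the transition state of the chloro member, 2.45 Å, is shorter than that bond at the transition state of the ethyl member, 2.49 Å.

A sceptic then wants each member held against itself. How do the two forming bonds compare within one structure? C2-C6 at the transition state of the ethyl member, 2.49 Å, is longer than C4-C9, 2.05 Å, and C2-C6 at the transition state of the chloro member, 2.45 Å, is longer than C4-C9, 2.08 Å.

Distances alone are one measure of progress, and a second one needs defining. Bond orders are Wiberg bond orders in the IAO basis, at B3LYP-D3(BJ)/def2-SVP. Which new bond has come further in each member? C4-C9 is further along than C2-C6 at the transition state of the ethyl member, and C4-C9 is further along than C2-C6 at the transition state of the chloro member.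

Does the division of that progress between the two bonds differ from one member to the other? The two members are about the same in the share of its change in bond order that C4-C9 has made and the share of its change in bond order that C2-C6 has made, all at the transition state.

Where do the saddle points stand on the path from reactants to product? The transition state is early in both members.

The third question concerns the far end of the path, the ring itself. What does the swap do there? The reaction energy in electronic energy between the separate, relaxed molecules of the two sides at ωB97M-V/def2-TZVP//B3LYP-D3(BJ)/def2-SVP in the gas phase for the chloro member, -47.1 kcal/mol, is lower than that for the ethyl member, -42.5 kcal/mol.

One check remains: how far does the effect on the barrier hang on the method? The barrier in electronic energy above the separated molecules at B3LYP-D3(BJ)/def2-SVP in the gas phase for the ethyl member, 13.8 kcal/mol, is higher than that for the chloro member, 12.1 kcal/mol.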